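`C[C:2](C)=[N+:9]=[N-:5].CCO[CH:7]=[C:3](C)C`

Note to self: one position varies in this series, the group on C7, and five groups go there: ethoxy, cyanomethyl, ethyl, methoxymethyl and cyclopropyl. The reaction, drawn for the ethoxy member, is `C[C:2](C)=[N+:9]=[N-:5].CCO[CH:7]=[C:3](C)C>>CCO[C@@H:7]1[N:5]=[N:9][C:2](C)(C)[C:3]1(C)C`. The diazo compound `CC(C)=[N+]=[N-]` meets the alkene `CCOC=C(C)C`, and the product is the ring `CCO[C@@H]1N=NC(C)(C)C1(C)C`. The diazo compound stays the same throughout. The other four alkenes are, for cyanomethyl, ethyl, methoxymethyl and cyclopropyl in turn, `CC(C)=CCC#N`, `CCC=C(C)C`, `COCC=C(C)C` and `CC(C)=CC1CC1`.

What every member shares: two bonds form, C2-C3 and N5-C7. C2 is the diazo carbon with its two methyl groups, and N5 is the terminal nitrogen. C3 is the alkene carbon with two methyl groups, and C7 is the alkene carbon with one hydrogen and the varied group. C2-N9 drops to a single bond, and C3-C7 drops to a single bond. At the transition state the reacting atoms form a ring of five atoms in all five members: C2, C3, C7, N5 and N9. Ring size sorts nothing here.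

Where the difference sits: the varied group is bonded straight to C7, a reacting atom, and C7 is the atom that takes up N5. Sorting by the atom bonded to C7, ethoxy puts an oxygen there and the other four put a carbon. Among those four, cyanomethyl, ethyl and methoxymethyl put a methylene on C7, while cyclopropyl puts a carbon of its ring there. Past that methylene, cyanomethyl carries the cyano group, methoxymethyl the methoxy group and ethyl a methyl group.

Open questions: how high is the barrier for each group, and which other quantity changes from member to member along with it?

Energies now. Here the level is ωB97M-V/def2-TZVP//B3LYP-D3(BJ)/def2-SVP in the gas phase, energies are told in electronic energy and a barrier is measured from the separated molecules, save where something else is named. The lowest barriers in electronic energy above the separated molecules at ωB97M-V/def2-TZVP//B3LYP-D3(BJ)/def2-SVP in the gas phase in the series are about the same: 14.6 kcal/mol for the cyanomethyl member and 15.2 kcal/mol for the methoxymethyl member. The group that ends in a methyl comes in with a barrier of 17.5 kcal/mol in electronic energy above the separated molecules at ωB97M-V/def2-TZVP//B3LYP-D3(BJ)/def2-SVP in the gas phase for the ethyl member. Put the cyclopropyl ring on C7 and the calculation has a barrier of 17.9 kcal/mol in electronic energy above the separated molecules at ωB97M-V/def2-TZVP//B3LYP-D3(BJ)/def2-SVP in the gas phase for the cyclopropyl member. With oxygen straight on C7 there is a barrier of 18.6 kcal/mol in electronic energy above the separated molecules at ωB97M-V/def2-TZVP//B3LYP-D3(BJ)/def2-SVP in the gas phase for the ethoxy member. All five span a range of 4.0 kcal/mol between the lowest and the highest value of the barrier in electronic energy above the separated molecules at ωB97M-V/def2-TZVP//B3LYP-D3(BJ)/def2-SVP in the gas phase in the series.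

Does the reaction energy change along with the barrier? Every member closes the same kind of ring, so I write them all down. Oxygen on C7 ends at a reaction energy for the ethoxy member of -41.4 kcal/mol in electronic energy between the separate, relaxed molecules of the two sides at ωB97M-V/def2-TZVP//B3LYP-D3(BJ)/def2-SVP in the gas phase. The cyano group one carbon out from C7 gives a reaction energy for the cyanomethyl member of -41.6 kcal/mol in electronic energy between the separate, relaxed molecules of the two sides at ωB97M-V/def2-TZVP//B3LYP-D3(BJ)/def2-SVP in the gas phase. Next comes a reaction energy for the ethyl member of -41.3 kcal/mol in electronic energy between the separate, relaxed molecules of the two sides at ωB97M-V/def2-TZVP//B3LYP-D3(BJ)/def2-SVP in the gas phase. The methoxy group on its methylene gives a reaction energy for the methoxymethyl member of -41.9 kcal/mol in electronic energy between the separate, relaxed molecules of the two sides at ωB97M-V/def2-TZVP//B3LYP-D3(BJ)/def2-SVP in the gas phase. The ring on C7 ends at a reaction energy for the cyclopropyl member of -40.3 kcal/mol in electronic energy between the separate, relaxed molecules of the two sides at ωB97M-V/def2-TZVP//B3LYP-D3(BJ)/def2-SVP in the gas phase.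

Now one length at the transition state, the new bond at the varied carbon. In rising order of the length of N5-C7 at the transition state: the cyanomethyl member, 2.19 Å, and the cyclopropyl member, 2.21 Å, and the ethyl member, 2.21 Å, and the methoxymethyl member, 2.22 Å, about the same; the ethoxy member, 2.31 Å. The other new bond, C2-C3, I note for two members: C2-C3 measuring 2.33 Å at the transition state of the cyanomethyl member, and C2-C3 measuring 2.30 Å at the transition state of the ethoxy member.

Next quantity, bond order. The bond orders are of Wiberg's kind, in the IAO basis, at B3LYP-D3(BJ)/def2-SVP. The transition state is early in all five members. Which of the two new bonds has come further with oxygen on C7? C2-C3 has made 34% of its change in bond order at the transition state of the ethoxy member, and N5-C7 has made 31% of its change in bond order. At the transition state of the ethoxy member, C2-C3 and N5-C7 are about equally far along. Same question for the group with the cyano end. C2-C3 has made 36% of its change in bond order at the transition state of the cyanomethyl member, and N5-C7 has made 33% of its change in bond order. At the transition state of the cyanomethyl member, C2-C3 and N5-C7 are about equally far along.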